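A phenyl ring sits on one reacting carbon and a methyl group on a ring carbon at the other reacting site, as the drawing of the step has it: `c1ccc([C:3]#[N+:5][CH-:2][C:8]2=[C:7]([CH3:4])CCC2)cc1>>c1ccc(/[CH:3]=[N:5]/[CH:2]=[C:8]2/CCC[C:7]2=[CH2:4])cc1`. As drawn, from left to right, this step is a [1,6] shift of hydrogen from a methyl group, cis to the dipole on the far carbon of the vinyl group, to the nitrile carbon of a C-vinyl nitrile ylide, giving a 2-azatriene.

In the reactant, N5 bears a formal positive charge and C2 a formal negative charge. C3 is bonded to the phenyl ring and, by a triple bond, to N5. N5 links C3 to C2. C2 carries one hydrogen and is bonded to C8. C8 is double-bonded to C7, and C7 holds the methyl carbon C4, whose three hydrogens include H4. The ring of the reactant has five carbons, three of them methylene groups.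

The product is a neutral molecule with no formal charges. H4 passes from C4 to C3: H4-C3 forms and H4-C4 breaks. C3 now carries the phenyl ring and the former H4, and the carbon-nitrogen triple bond of the reactant is a double bond here. C4-C7 rises to a double bond, which makes C4 a terminal methylene group. C7-C8 drops to a single bond. C8-C2 rises to a double bond. Both carbon-carbon double bonds of the product lie outside the ring, one at C7 and one at C8. Along the six-atom chain C3, N5, C2, C8, C7, C4, double and single bonds alternate, with nitrogen as the second atom.

The energies are electronic, in the gas phase; a reaction energy is the difference between the reactant and the product, each at its lowest located minimum; the geometries come from B3LYP-D3(BJ)/def2-SVP and stay the same at both levels. At B3LYP-D3(BJ)/def2-SVP this step's reaction energy is -22.1 kcal/mol; at ωB97M-V/def2-TZVP it is -24.8 kcal/mol; the shift is -2.7 kcal/mol. In this class, with 166 steps counted, the median shift is -4.0 kcal/mol and eight of ten fall between -5.5 kcal/mol and -2.6 kcal/mol; this step is among those counted and lies inside that span. On a further step of the class, take 4.0 kcal/mol off its reaction energy at B3LYP-D3(BJ)/def2-SVP to estimate the one at ωB97M-V/def2-TZVP; 1.5 kcal/mol is the margin, that span's farthest reach from its median; that margin is on the change of level alone. Applied to this step, the rule turns -22.1 kcal/mol into -26.1 kcal/mol (less 4.0 kcal/mol); the calculation at ωB97M-V/def2-TZVP has -24.8 kcal/mol; the difference, 1.3 kcal/mol, is inside the margin; without the median shift the two values lie 2.7 kcal/mol apart.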